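`C[C:6]#[N+:2][O-:9].COc1ccc(C[C:3]#[CH:4])cc1`

Note to self, the ring to track: five atoms in the product, C3, C6, N2, O9 and C4, all labelled in this reaction: `C[C:6]#[N+:2][O-:9].COc1ccc(C[C:3]#[CH:4])cc1>>COc1ccc(C[c:3]2[c:6](C)[n:2][o:9][cH:4]2)cc1`. As drawn, from left to right, this step is a 1,3-dipolar cycloaddition of a nitrile oxide to an alkyne.

Two molecules stand on the left. The nitrile oxide, `C[C:6]#[N+:2][O-:9]`, has a triple bond C6-N2 and a single bond N2-O9, with a formal plus on N2 and a formal minus on O9. C6 carries a methyl group. The alkyne, `[CH:4]#[C:3]Cc1ccc(OC)cc1`, is terminal, with its triple bond between C3 and C4. C4 carries one hydrogen. C3 carries a methylene group, and that methylene links to a benzene ring with a methoxy group para to it.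

One molecule stands on the right, `COc1ccc(C[c:3]2[cH:4][o:9][n:2][c:6]2C)cc1`, and it has no formal charges. The nitrile oxide supplies three of the ring atoms, C6, N2 and O9, and the alkyne supplies the other two, C3 and C4. Two bonds are new: C6-C3 forms between the nitrile oxide carbon and the inner alkyne carbon, and O9-C4 forms between the oxygen and the terminal alkyne carbon. No drawn bond breaks. C6-N2 and C3-C4 are triple bonds on the left, and each is a double bond in a Kekulé form of the product. As drawn, the methyl group on C6 and the methylene on C3 end up on neighbouring ring atoms, and the hydrogen-bearing C4 is attached to O9.

The two reaction energies told here are taken between the separate, relaxed molecules of the two sides, as the product side's energy less the reactant side's; throughout this class two molecules become one; energies, geometries and harmonic frequencies alike come from B3LYP-D3(BJ)/def2-SVP, gas phase; each species counts as an ideal gas at 1 atm, 298.15 K. This step's reaction energy is -81.1 kcal/mol in electronic energy and -63.5 kcal/mol in free energy: a correction of +17.6 kcal/mol. +14.0 kcal/mol is the entropy term by itself: two freely moving molecules have become one, which trades translation and rotation for vibration; zero-point energy and thermal enthalpy make up the other +3.6 kcal/mol of the correction. Taking every class together, over 22,021 computed steps in which two molecules become one, none larger than 28 non-hydrogen atoms, around a median of +18.1 kcal/mol, four in five of the corrections lie from +16.1 kcal/mol to +19.7 kcal/mol; for a similar step of a class not counted here: add 18.1 kcal/mol to its electronic reaction energy; margin 2.0 kcal/mol. That margin comes from the classes counted, most of them cycloadditions, and does not hold for every class: many steps that join two molecules add only about 15 kcal/mol. Within the class, over 231 counted steps, the correction has its median at +18.6 kcal/mol; +17.1 kcal/mol to +20.4 kcal/mol holds four of five; this step's own correction lies inside that range. For a further step of the class: add 18.6 kcal/mol to its electronic reaction energy to obtain the one in free energy; margin 1.8 kcal/mol (how far that range reaches from its median); such a margin covers the correction alone and says nothing of how accurate either reaction energy is. This step by the coarser rule: -63.0 kcal/mol, against -63.5 kcal/mol from the calculation, a gap of 0.5 kcal/mol, inside that rule's margin of 2.0 kcal/mol. With the class known, -81.1 kcal/mol plus 18.6 kcal/mol comes to -62.5 kcal/mol, which leaves 1.0 kcal/mol to the computed -63.5 kcal/mol, inside the class's margin of 1.8 kcal/mol; of the two the rule by the count of molecules lands nearer.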